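`N#C[C:4]#[N+:2][O-:7].O=C1CCC[CH:5]=[C:9]1F>>N#C[C:4]1=[N:2][O:7][C@H:5]2CCCC(=O)[C@@:9]12F`

`N#C[C:4]#[N+:2][O-:7].C[C:9]1=[CH:5]CCCC1=O>>C[C@:9]12C(=O)CCC[C@H:5]1[O:7][N:2]=[C:4]2C#N`

The two reactions shown share their class: either one, taken from left to right as drawn, is a 1,3-dipolar cycloaddition of a nitrile oxide to an alkene.

Single change between the two structures: the group on C9, fluoro in the fluoro member and methyl in the methyl member. For both members, the left-hand side is two separate molecules. One is the nitrile oxide, with C4 triply bonded to N2, a formal plus charge on N2 and a formal minus charge on O7. The other is a six-membered ring ketone whose ring holds the C9-C5 double bond, with one hydrogen on C5. The right-hand side is one molecule with no formal charges: a new five-membered ring of C4, N2, O7, C5 and C9, fused to the six-membered ring along C9-C5. New on the right: the bonds C4-C9 and O7-C5. C9-C5 drops to a single bond, and C4-N2, triple on the left, is double on the right. The changed group sits directly on C9, an atom whose bonds change, on both sides. On the left, C9 is an alkene carbon bonded to C5, the carbonyl carbon and the group. On the right, C9 has C4 as its fourth partner, so the group shares C9 with the new C4-C9 bond.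

One definition serves both members: right-hand side less left-hand side, taken between the separate, relaxed molecules of the two sides; structures are not part of the comparison: reactants and products are the gas-phase ones in both media; what is compared throughout is the electronic reaction energy at B3LYP-D3(BJ)/def2-SVP; lower means further towards the negative; at 1.0 kcal/mol or less apart, two reaction energies are too close to call.

The reaction energies in the gas phase are -35.2 kcal/mol (the fluoro member) and -36.7 kcal/mol (the methyl member); the two differ by 1.5 kcal/mol, with the methyl member the lower.

The fluoro member has a reaction energy of -35.6 kcal/mol in a conductor-like polarizable continuum model of toluene, the methyl member one of -37.3 kcal/mol, so that the methyl member lies 1.7 kcal/mol lower.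

Run the methyl member's reaction forwards and the fluoro member's backwards, on paper: the energy of that exchange is the methyl member's reaction energy less the fluoro member's.

The fluoro member's reaction energy shifts by -0.4 kcal/mol between the gas phase and the conductor-like model of toluene; the methyl member's shifts by -0.6 kcal/mol; the difference was -1.5 kcal/mol and becomes -1.7 kcal/mol: a change of 0.2 kcal/mol.

In this class, where 865 pairs of 961 reactions are counted, the median shift of a reaction energy is 0.4 kcal/mol in size, the median change of a difference 0.3 kcal/mol; eight in ten differences change by 0.7 kcal/mol or less; of 624 pairs with a lower member in the gas phase, that member is still the lower in the conductor-like model of toluene in 589, the other one in none, and the call is too close in 35; that count includes this pair.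

If the pair is a new one of this class, the difference in the gas phase serves as the estimate in the conductor-like model of toluene, to within 0.7 kcal/mol eight times out of ten; the lower member stays the lower in 589 of 624 pairs that can be ranked; single reaction energies are shifted more, but less than twice as much: 0.4 kcal/mol against 0.3 kcal/mol in the median; the counts compare one setting with the other and give no verdict on the continuum model.

In this pair the difference changes by 0.2 kcal/mol, within the rule's 0.7 kcal/mol; in the gas phase as in the conductor-like model of toluene, the lower reaction energy belongs to the methyl member.

How often such an estimate holds was counted on some computed cases of the class; for further cases it may hold less often.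

B3LYP-D3(BJ)/def2-SVP puts the gas-phase reaction energies too high: on the same geometries ωB97M-V/def2-TZVP gives -46.1 kcal/mol for the fluoro member and -47.6 kcal/mol for the methyl member.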